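`COC(OC)/[N:4]=[C:8](\C)[N-:5][N+:1]#[C:9]C`

The bonds to be made and broken among N4, C8, N5, N1 and C9 are read off the labelled reaction: `COC(OC)/[N:4]=[C:8](\C)[N-:5][N+:1]#[C:9]C>>COC(OC)[n:4]1[c:9](C)[n:1][n:5][c:8]1C`. As drawn, from left to right, this step is a ring closure of an N-imidoyl nitrile imine to a 4H-1,2,4-triazole. The reactant `C[C:9]#[N+:1][N-:5]/[C:8](C)=[N:4]/C(OC)OC` is an open chain. Its C9 bears a methyl group and is triply bonded to N1, which has a formal positive charge; the neighbouring N5 has a formal negative charge and is singly bonded to C8. C8 bears the second methyl group and is doubly bonded to N4, and N4 bears a dimethoxymethyl group, a carbon with one hydrogen and two methoxy groups. The product `COC(OC)[n:4]1[c:9](C)[n:1][n:5][c:8]1C` is a neutral molecule with a five-membered ring, running N4, C9, N1, N5, C8. One new bond stands on the product side, C9-N4, which closes the ring, and the drawing shows no bond that is gone outright. C9-N1, a triple bond in the reactant, is a double bond in the product. N5-C8 rises to a double bond, and C8-N4 drops to a single bond. N4, the substituted ring nitrogen of the product, is bonded to C9, C8 and the carbon of the dimethoxymethyl group. The two levels differ in how the energy is computed, not in the structures: the geometries are those of B3LYP-D3(BJ)/def2-SVP; electronic energies in the gas phase are used throughout; reaction energies are differences between the reactant and the product, each at its lowest located minimum. From B3LYP-D3(BJ)/def2-SVP to B3LYP-D3(BJ)/def2-TZVP this step's reaction energy goes from -54.1 kcal/mol to -51.7 kcal/mol, a shift of +2.4 kcal/mol. For this class (33 counted steps), the shift has a median of +1.2 kcal/mol, eight of ten from +1.0 kcal/mol to +2.2 kcal/mol; this step, one of those counted, lies over that span. For a further step of this class, the class's rule gives that step's reaction energy at B3LYP-D3(BJ)/def2-TZVP as the one at B3LYP-D3(BJ)/def2-SVP plus 1.2 kcal/mol, give or take 1.0 kcal/mol, that span's farthest reach from its median; that margin is on the change of level alone. For this step the rule yields -54.1 kcal/mol plus 1.2 kcal/mol, that is -52.9 kcal/mol; at B3LYP-D3(BJ)/def2-TZVP the calculation gives -51.7 kcal/mol; the difference, 1.2 kcal/mol, is outside the margin.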